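Which groups sit on the reacting atoms of `CC(=O)[C:1]#[N+:9][O-:8].Fc1ccc([C:2]#[CH:4])cc1>>CC(=O)[c:1]1[n:9][o:8][cH:4][c:2]1-c1ccc(F)cc1`?

The step drawn here, read from left to right, is a 1,3-dipolar cycloaddition of a nitrile oxide to an alkyne.

In the nitrile oxide `CC(=O)[C:1]#[N+:9][O-:8]`, C1 carries an acetyl group, bonded through its carbonyl carbon, and it bears no hydrogen. In the alkyne `[CH:4]#[C:2]c1ccc(F)cc1`, C2 carries a phenyl ring with a fluorine para to the alkyne, and C4 carries one hydrogen.

Which atoms take the new bonds? The nitrile oxide is a chain of three atoms, C1, N9 and O8, with a positive formal charge on N9 and a negative formal charge on O8. Its two ends, C1 and O8, are the atoms that bond to the alkyne. C1-C2 forms and joins the carbon with the acetyl group to the carbon with the fluorophenyl group. O8-C4 forms and joins the oxygen to the carbon with the hydrogen.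

What becomes of the two triple bonds? As drawn, C1-N9 is a triple bond in the nitrile oxide and a double bond in the product. C2-C4 is likewise a triple bond in the alkyne and a double bond in the product.

What does the product look like? The structure `CC(=O)[c:1]1[n:9][o:8][cH:4][c:2]1-c1ccc(F)cc1` is an isoxazole, a ring of five atoms in which O8 is bonded to both N9 and C4. It carries no formal charges.

One level serves throughout, B3LYP-D3(BJ)/def2-SVP, and the energies are electronic; a solvent model enters by single points alone, on the geometries optimised in the gas phase; the zero of every barrier is the separated molecules.

This step's barrier stands at 11.1 kcal/mol in the gas phase and at 12.2 kcal/mol in a conductor-like polarizable continuum model of toluene, a shift of +1.1 kcal/mol with the change of medium.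

With 285 steps of this class counted, the median of the shifts is +1.1 kcal/mol, and +0.6 kcal/mol to +1.6 kcal/mol is the span of eight in ten; this step belongs to those counted and lies within that span.

With a further step of the class in view, add 1.1 kcal/mol to its barrier in the gas phase to estimate the one in the conductor-like model of toluene; the margin that goes with the estimate is 0.5 kcal/mol, the farthest that the span runs from its median; what the margin covers is the shift's spread among the counted steps, not a model's error.

For the step at hand, 11.1 kcal/mol plus 1.1 kcal/mol gives 12.2 kcal/mol, the very value computed in the conductor-like model of toluene, to the tenth; had nothing been added, 1.1 kcal/mol would lie between the two.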